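Question: which bonds change in the reaction `CC(=O)[N-:9]/[N+:3](C)=[N:5]/C.C[C:8]#[C:7]C(F)F>>CC(=O)[N:9]1[N:3](C)[N:5](C)[C:7](C(F)F)=[C:8]1C`, and what barrier does this step have across the settings computed?

Answer. Start with the groups on the reacting atoms. In the nitrogen chain, N9 bears the acetyl group and a formal negative charge. N3, its neighbour, bears a methyl group and a formal positive charge. N5 stands at the other end of the chain, joined to N3 by a double bond, and bears the second methyl group. So the chain holds three nitrogen atoms in a row, with a methyl group on each of the two that share the double bond. In the other molecule, a triple bond joins C7 and C8. C8 bears a methyl group. C7 bears the difluoromethyl group, so both fluorine atoms stand one carbon away from the triple bond, and a hydrogen shares that carbon with them.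

Now read across the arrow. The two ends of the nitrogen chain each take one end of the triple bond: N5 binds C7, and N9 binds C8. These are the two new bonds, N5-C7 and N9-C8. No bond is drawn as broken. N5-N3 drops to a single bond, and C7-C8 drops from a triple to a double bond. N3 stays in the middle of the chain, bonded to neither carbon, and the formal charges on N9 and N3 are gone from the drawn product. The product is a ring of five atoms, with N9, N3, N5, C7 and C8 in that order around it and every substituent still on its atom. The acetyl-bearing N9 therefore stands next to C8 with its methyl group, and N5 with its methyl group stands next to C7 with the difluoromethyl group. At the saddle point between the two sides, the reacting atoms form a ring of five atoms. The remaining question is the height of that saddle point.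

Each number in a solvent rests on single points at the gas-phase geometries, in electronic energy at B3LYP-D3(BJ)/def2-SVP, and is set against the gas phase; the barrier is counted from the complex of the two partners; up to 0.5 kcal/mol counts as about the same. The calculation gives this step a barrier of 15.8 kcal/mol in the gas phase. Acetonitrile raises the barrier by 0.4 kcal/mol in the conductor-like model and raises it by 0.6 kcal/mol in SMD: the first counts as about the same as in the gas phase. Toluene raises the barrier by 0.3 kcal/mol in the conductor-like model and raises it by 0.1 kcal/mol in SMD: both count as about the same as in the gas phase. Acetonitrile and toluene leave the barrier about where the other does, 0.1 kcal/mol apart, both in the conductor-like model. Charges are IAO charges. The labelled atoms are N9, N3 and N5 of the nitrogen chain and C7 and C8 of the triple bond, and at them N5-C7 and N9-C8 form, N5-N3 drops to a single bond and C7-C8 drops from a triple to a double bond. Signs aside, the labelled atoms bear 0.27 e less charge at the transition state than at the reactant end of the path. Of every 100 steps computed alike whose labelled atoms bear over 0.10 e less charge, signs aside, at the transition state, acetonitrile in the conductor-like model lowers the barrier in 31, leaves it about the same in 36 and raises it in 33: this step is one of the 36 with about the same barrier; in SMD acetonitrile raises this step's barrier.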